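Which groups sit on the reacting atoms of `C[Si](C)(C)C[SiH2:9][CH2:8]/[CH:7]=[CH:1]/C>>C[Si](C)(C)C[SiH2:9][C@H:1](C)[CH:7]=[CH2:8]`? Si9 carries two hydrogens and a trimethylsilylmethyl group, whose methylene carbon links it to a second silicon with three methyl groups. C8 is a methylene carbon, C7 carries one hydrogen, and C1 carries one hydrogen and a methyl group.

The step drawn here, read from left to right, is a 1,3-silyl shift of an allylsilane.

What is the molecule on each side? In the reactant, Si9 stands on C8, and C7-C1 is the double bond, drawn trans, with C8 on C7 and the methyl group on C1. In the product, Si9 stands on C1, which now has four different partners and is a stereocentre, drawn with one defined configuration. C7 and C8 make up a vinyl group on that stereocentre, with C8 as its methylene end.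

Which bonds differ between the two sides? Si9-C1 is the new bond on the product side, and Si9-C8 is lost: Si9 passes from C8 to C1. C7-C1 drops to a single bond, and C8-C7 rises to a double bond.

The geometries come from B3LYP-D3(BJ)/def2-SVP and stay the same at both levels; by reaction energy is meant the difference between the reactant and the product, each at its lowest located minimum; electronic energies in the gas phase are used throughout.

For this step the calculation gives a reaction energy of 4.4 kcal/mol at B3LYP/def2-SVP and of 3.2 kcal/mol at B3LYP-D3(BJ)/def2-SVP, a shift of -1.2 kcal/mol.

Within the class, over 227 counted steps, shifts run from -2.8 kcal/mol to -0.7 kcal/mol in eight cases of ten, with a median of -2.0 kcal/mol; this step, one of those counted, lies inside that span.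

Given a further step of the class, the class's rule gives its reaction energy at B3LYP-D3(BJ)/def2-SVP as the one at B3LYP/def2-SVP less 2.0 kcal/mol, with a margin of 1.3 kcal/mol, as far as that span reaches from the median; the margin tells how well the one level can stand in for the other in this class, not how accurate either is.

Worked on this step, 4.4 kcal/mol less 2.0 kcal/mol makes 2.4 kcal/mol, against 3.2 kcal/mol at B3LYP-D3(BJ)/def2-SVP, a gap of 0.8 kcal/mol, inside the margin.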